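In `O=[C:9]1[CH2:6][C@:1](c2ccccc2)(C2CCC2)[O:4]1>>O=[C:9]=[O:4].c1ccc([C:1](C2CCC2)=[CH2:6])cc1`, the bonds that have to break are C6-C9 and C1-O4, and the bonds that have to gain double-bond character are C6-C1 and O4-C9. The step drawn here, read from left to right, is a loss of carbon dioxide from a beta-lactone ([2+2] cycloreversion to an alkene). The reactant has a ring of four members, made up of three carbons and one oxygen. C9 is the carbonyl carbon of the lactone: it carries the carbonyl oxygen by a double bond and is singly bonded to the ring oxygen O4 and to the methylene carbon C6. C6 bears two hydrogens and links C9 to C1. C1 is a quaternary stereocentre: it is bonded to O4 and C6 and carries a phenyl group and a cyclobutyl group. Neither of these two groups has a bond that changes in this step. No atom on either side of the reaction carries a formal charge. The two bonds that break lie opposite each other in the ring: C6-C9 joins the methylene carbon to the carbonyl carbon, and C1-O4 joins the quaternary carbon to the ring oxygen. The lactone ring is gone in the products, and the two remaining links of it, O4-C9 and C6-C1, each rise to a double bond. C9 now bears two doubly bonded oxygens in `O=C=O`. In the alkene `[CH2:6]=[C:1](c1ccccc1)C1CCC1`, C1 bears the phenyl and cyclobutyl groups on its new double bond, C6 is a methylene end, and C1 is a stereocentre no more. Gas phase, electronic energies, barriers from the reactant at its lowest located minimum; the geometries come from B3LYP-D3(BJ)/def2-SVP. Between B3LYP-D3(BJ)/def2-SVP and B3LYP-D3(BJ)/def2-TZVP this step's barrier moves by -4.2 kcal/mol: from 32.0 kcal/mol to 27.8 kcal/mol. The class's own record, 167 steps computed alike: a median move of -3.1 kcal/mol, eight of ten from -3.9 kcal/mol to -2.3 kcal/mol: this step lies under the lower end of that span. A next step of this class computed alike: its barrier at B3LYP-D3(BJ)/def2-SVP plus the class's median, give or take 0.8 kcal/mol, is what to expect at B3LYP-D3(BJ)/def2-TZVP: it held in eight of ten or more of these steps. For this step the sum is 28.9 kcal/mol and the barrier at B3LYP-D3(BJ)/def2-TZVP 27.8 kcal/mol: 1.1 kcal/mol apart, outside the allowance; with nothing added the two barriers lie 4.2 kcal/mol apart; this step is itself among the 167 steps counted. This step's barrier is better taken from ωB97M-V/def2-TZVP, which on the same geometries gives 37.8 kcal/mol.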